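Look at what sits around the reacting atoms in `c1cc(C2(NC(=O)N(C[N:1](C)C)C2=O)c2ccccc2)ccc1.C[CH2:4][Br:5]>>C([N+:1](C)([CH2:4]C)C)N1C(=O)NC(c2ccccc2)(C1=O)c1ccccc1.[Br-:5]`. N1 carries two methyl groups and a methylene, and that methylene links it to a ring nitrogen flanked by two carbonyl groups. Another ring carbon carries two phenyl groups. C4 is the methylene of the bromoethane, bonded to a methyl group and to Br5. Between the two sides of the drawing, N1-C4 forms and C4-Br5 breaks. In the products N1 carries a positive charge and Br5 is a bromide anion.

As drawn, the step is an SN2 attack on an alkyl halide by a tertiary amine.

The forecaster reasoned that two neutral molecules giving an ion pair would pay for the charge separation in the barrier. It reasoned that the linker to the ring nitrogen would make N1 less basic. The methyl group on C4 should add to the barrier too. The forecaster expected attraction between the large substrate and the leaving bromide to bring the barrier down. The forecaster expected a strongly stretched C4-Br5 and a largely formed N1-C4 in the transition structure.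

The saddle point has 2.00 Å for N1-C4 and 2.56 Å for C4-Br5 in the transition structure, with N1-C4-Br5 at 159° at the saddle point. The blind guess of 2.03 Å for N1-C4 in the transition state lay 0.03 Å too long. On the breaking bond, the forecast of 2.55 Å for C4-Br5 came out 0.01 Å too short. For scale, the optimised structures have C4-Br5 of length 1.96 Å at the path's reactant end and N1-C4 at 1.52 Å at the product end of the path.

Wiberg bond orders and charges stem from GFN2-xTB. The saddle point shows a bond order of 0.34 for N1-C4 in the transition state and a bond order of 0.52 for C4-Br5. Which partner gives electrons? The substrate has given up charge at the saddle point, and the bromoethane has taken up charge at the saddle point.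

How high is the step? Both energies and geometries were taken from OrbMol v2, which is a neural network potential. The measure is gas-phase electronic energy, from the separate molecules, except where stated. This step has a barrier of 21.1 kcal/mol. The blind forecast of 23.0 kcal/mol for the barrier was 1.9 kcal/mol too high. The path was traced from one starting conformer. The potential was trained to match ωB97M-V in def2-TZVPD.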